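`COC(=O)[c:9]1[n:7][cH:6][cH:5][n:10][n:3]1.CS(=O)(=O)[C:1](C)=[CH2:8]`

The bonds to be made are two new carbon-carbon bonds, C9-C8 and C5-C1, and the reaction that carries them is `COC(=O)[c:9]1[n:7][cH:6][cH:5][n:10][n:3]1.CS(=O)(=O)[C:1](C)=[CH2:8]>>COC(=O)[C@@:9]12[N:7]=[CH:6][C@@H:5]([N:10]=[N:3]1)[C@@:1](C)(S(C)(=O)=O)[CH2:8]2`. The step drawn here, read from left to right, is a Diels-Alder reaction of an azine with an alkene.

The azine is `COC(=O)[c:9]1[n:7][cH:6][cH:5][n:10][n:3]1`, a six-membered ring holding three nitrogens and three carbons. Walking round it, C9 sits between N3 and N7, N7 is joined to C6, C6 to C5, C5 to N10, and N10 to N3, which closes the ring. C9 bears the methyl ester group, the ring's one group other than hydrogen, while C5 and C6 each carry one hydrogen. The alkene is `[CH2:8]=[C:1](C)S(C)(=O)=O`. Its double bond runs between C1 and C8. C8 is a methylene end with two hydrogens, and C1 carries a methyl group and a methylsulfonyl group, the latter attached through sulfur.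

The pairing as drawn is this: the methylene end C8 goes onto C9, the ring carbon with the ester, and C1, with its methyl and methylsulfonyl groups, goes onto C5, the ring carbon with the hydrogen. C9 has N3 and N7 as ring neighbours; C5 has N10 and C6.

The product is `COC(=O)[C@@:9]12[CH2:8][C@:1](C)(S(C)(=O)=O)[C@@H:5]([CH:6]=[N:7]1)[N:10]=[N:3]2`, and every atom of both partners stays in it. C9 and C5 become the two bridgeheads of a bicyclic product, joined by three bridges of two atoms each: N3 and N10, N7 and C6, C8 and C1.

Now the bookkeeping on the bonds already present, read off the drawing. C8-C1 drops to a single bond. C9-N3 and N10-C5 each drop to a single bond, and so do C9-N7 and C6-C5. N3-N10 rises to a double bond, and N7-C6 rises to a double bond. In the drawing, each atom keeps all its old neighbours, so the new connections are purely additions. The four carbons C9, C5, C1 and C8 each end with four single bonds.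

A bond's progress is the share made of its change in Wiberg bond order from end to end of the path; the energies, electronic, in the gas phase, at B3LYP-D3(BJ)/def2-SVP, count from the complex of the two partners. 25.4 kcal/mol is the barrier, -6.8 kcal/mol the reaction energy. The saddle point in numbers: C9-C8 2.12 Å (bond order 0.40) and C5-C1 2.14 Å (bond order 0.39). On the mean the two forming bonds have come 42% of their way at the saddle point; the 422 steps of its class computed alike show a median of 42%, eight of ten between 39% and 45%: this step lies inside that span. Halved at the median of their reaction energies, -5.7 kcal/mol, these steps show a median of 41% at the saddle points of the more downhill half and of 44% in the other half: in this class the bonds have come less far at the saddle points of the more downhill steps; this step is of the more downhill half. Beside two other classes computed alike, from the most downhill on, each with its median reaction energy and the median of how far the bonds have come at its saddle points: 78 steps of the kind a Diels-Alder reaction with an alkyne as the dienophile: -54.9 kcal/mol, 29%; 48 steps of the kind an uncatalysed four-centre hydrosilylation of an imine: -28.6 kcal/mol, 46%; this step's own class, 422 steps: -5.7 kcal/mol, 42%. Within 3 points of the median of this step's class: there lie eight of ten or more of its steps, and so much a next step of the class has to allow for; less far the more downhill that next step is. For steps of this kind the more reliable ωB97M-V/def2-TZVP puts the reaction energy about 6 kcal/mol lower than B3LYP-D3(BJ)/def2-SVP does, which would make it about -13 kcal/mol for this step. At ωB97M-V/def2-TZVP the median reaction energy for this step's class would be about -12 kcal/mol in place of -5.7 kcal/mol.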